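Start with what the drawing offers: `CC(C)[C@:2](C)([CH3:8])[Se@@:9](C)=[O:7]>>CC(C)[C:2](C)=[CH2:8].C[Se:9][OH:7]`. C2 carries a methyl group, an isopropyl group, the selenium and the methyl carbon C8. Se9 carries a methyl group of its own and the oxygen O7, and the hydrogen H8 sits on C8. As drawn, from left to right, this step is a selenoxide syn elimination.

The changes can be read straight off the two sides. The H8-O7 bond forms, while the H8-C8 bond and the C2-Se9 bond break. C8-C2 rises to a double bond.

What should such a step cost? The forecaster pictured one cyclic shift of C2, C8, H8, O7 and Se9 with no charged intermediate. The forecaster thought that the C2-Se9 bond would be long and weak. It assumed that the methyl carbon C8 could easily take up the geometry needed. The forecaster argued that a polarised selenium-oxygen bond would make O7 strongly basic. All of this should ease the climb.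

The forecaster then judged the balance of bonds. It reasoned that a weak selenium-oxygen double bond would give way to a single bond plus a strong oxygen-hydrogen bond. The alkyl groups on the new alkene should help as well, and the forecaster expected the step to run downhill.

Energies are given in electronic energy at ωB97M-V/def2-TZVP//B3LYP-D3(BJ)/def2-SVP in the gas phase, unless something else is named, and a barrier is counted from the reactant at its lowest located minimum. The calculation finds a 24.4 kcal/mol barrier in electronic energy above the reactant at its lowest located minimum at ωB97M-V/def2-TZVP//B3LYP-D3(BJ)/def2-SVP in the gas phase. The blind forecast of 20.0 kcal/mol for the barrier in electronic energy above the reactant at its lowest located minimum at ωB97M-V/def2-TZVP//B3LYP-D3(BJ)/def2-SVP in the gas phase was 4.4 kcal/mol too low.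

Where can the count begin? The minimum at the reactant end of the path is a starting point of its own, and from there the climb comes out as a 24.4 kcal/mol barrier in electronic energy above the minimum at the reactant end of the path at ωB97M-V/def2-TZVP//B3LYP-D3(BJ)/def2-SVP in the gas phase.

The method is the next thing to vary. The barrier in electronic energy above the reactant at its lowest located minimum in the gas phase, always with the saddle point and the minima on both sides as optimised at B3LYP-D3(BJ)/def2-SVP, comes to 16.4 kcal/mol at B3LYP-D3(BJ)/def2-SVP, 18.5 kcal/mol at PBE0-D3(BJ)/def2-SVP, 22.0 kcal/mol at ωB97X-D/def2-SVP, 24.6 kcal/mol at ωB97X-D/def2-TZVP and 24.4 kcal/mol at ωB97M-V/def2-TZVP. Step by step, in electronic energy in the gas phase, the change from B3LYP-D3(BJ)/def2-SVP to PBE0-D3(BJ)/def2-SVP//B3LYP-D3(BJ)/def2-SVP raises the barrier, counted from the reactant at its lowest located minimum, by 2.1 kcal/mol. Next in the row, in electronic energy in the gas phase, the change from B3LYP-D3(BJ)/def2-SVP to ωB97X-D/def2-SVP//B3LYP-D3(BJ)/def2-SVP raises the barrier, counted from the reactant at its lowest located minimum, by 5.6 kcal/mol. Then, in electronic energy in the gas phase, the change from B3LYP-D3(BJ)/def2-SVP to ωB97X-D/def2-TZVP//B3LYP-D3(BJ)/def2-SVP raises the barrier, counted from the reactant at its lowest located minimum, by 8.2 kcal/mol.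

Now the far end of the path. The step ends on a reaction energy in electronic energy between the minima at the two ends of the path at ωB97M-V/def2-TZVP//B3LYP-D3(BJ)/def2-SVP in the gas phase that comes to -4.5 kcal/mol. The calculation also has a reaction energy in electronic energy between the minima at the two ends of the path at B3LYP-D3(BJ)/def2-SVP in the gas phase that comes to -6.4 kcal/mol. The two sides show a reaction energy in electronic energy between the separate, relaxed molecules of the two sides at ωB97M-V/def2-TZVP//B3LYP-D3(BJ)/def2-SVP in the gas phase that comes to 1.5 kcal/mol. The blind forecast of -10.0 kcal/mol for the reaction energy in electronic energy between the separate, relaxed molecules of the two sides at ωB97M-V/def2-TZVP//B3LYP-D3(BJ)/def2-SVP in the gas phase was 11.5 kcal/mol too low.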